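The question is what the ethylthio group in `CCS[C@H]1C[C@H]2C=N[C@@H]1N=N2` does to the barrier of its reaction, set against the hydrogen member `C1=N[C@H]2CC[C@@H]1N=N2`.

The labelled reaction of the ethylthio member is `CCS[C@H]1C[C@H:2]2[CH:8]=[N:4][C@@H:5]1[N:7]=[N:1]2>>CCS[C@H]1C[CH:2]=[CH:8][N:4]=[CH:5]1.[N:1]#[N:7]`. C5 is bonded to N7 and N4, and C2 is bonded to N1 and C8. The carbon that carries the sulfur is bonded to C5, and one methylene joins it to C2. In the hydrogen member that carbon is a plain methylene. The change sits on the atom next to C5, and C5 loses a bond. C2-N1 and N7-C5 break, and N1 and N7 leave as dinitrogen. C2-C8 rises to a double bond, C5-N4 rises to a double bond, N1-N7 rises to a triple bond, and N4-C8 drops to a single bond.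

The forecaster reasoned that a group one bond removed from C5 could not conjugate with the new double bond there. It reasoned that only inductive and polarisation effects would remain. The forecaster expected neither effect to be large in a fairly synchronous transition state. The forecaster concluded that the ethylthio member would have a marginally lower barrier and that the two barriers would be effectively the same.

Here the level is ωB97M-V/def2-TZVP//B3LYP-D3(BJ)/def2-SVP in the gas phase, energies are told in electronic energy and a barrier is measured from the reactant at its lowest located minimum, save where something else is named. As to the two barriers, the blind forecast that the two barriers would come out about the same does not hold: the barrier in electronic energy above the reactant at its lowest located minimum at ωB97M-V/def2-TZVP//B3LYP-D3(BJ)/def2-SVP in the gas phase for the ethylthio member, 10.0 kcal/mol, is lower than that for the hydrogen member, 11.4 kcal/mol. The blind forecast of 0.7 kcal/mol for the gap between the two barriers in electronic energy above the reactant at its lowest located minimum at ωB97M-V/def2-TZVP//B3LYP-D3(BJ)/def2-SVP in the gas phase came out 0.7 kcal/mol too small. For the pair, the barrier in electronic energy above the reactant at its lowest located minimum at ωB97M-V/def2-TZVP//B3LYP-D3(BJ)/def2-SVP in the gas phase of the ethylthio member lies 1.4 kcal/mol below that of the hydrogen member.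

Now the transition states. By bond order is meant the Wiberg bond order in the IAO basis, by charge the IAO charge, at B3LYP-D3(BJ)/def2-SVP. The bonds to ask about are N7-C5, beside the group, and then C2-N1. In the optimised structures, C2-N1 at the transition state of the ethylthio member, 1.84 Å, is longer than N7-C5, 1.79 Å, and C2-N1 at the transition state of the hydrogen member, 1.86 Å, is longer than N7-C5, 1.79 Å. Across the pair, the two members are about the same in the C2-N1 distance, the N7-C5 distance, the charge on C2, the charge on N1, the charge on N7 and the charge on C5, all at the transition state. On the progress of the two bonds, at the transition state of the ethylthio member, C2-N1 and N7-C5 are about equally far along, and C2-N1 and N7-C5 are about equally far along at the transition state of the hydrogen member. As for the place on the path, the transition state is early in both members.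

The step leaves the ring `CCS[C@@H]1C=NC=CC1` in the ethylthio member and `C1=CN=CCC1` in the hydrogen member, each beside dinitrogen. At this end of the step, the reaction energy in electronic energy between the separate, relaxed molecules of the two sides at ωB97M-V/def2-TZVP//B3LYP-D3(BJ)/def2-SVP in the gas phase for the ethylthio member, -35.7 kcal/mol, is lower than that for the hydrogen member, -33.2 kcal/mol.

For comparison, the ethylthio member has a 6.7 kcal/mol barrier in electronic energy above the reactant at its lowest located minimum at B3LYP-D3(BJ)/def2-SVP in the gas phase for the ethylthio member. The hydrogen member has a 7.7 kcal/mol barrier in electronic energy above the reactant at its lowest located minimum at B3LYP-D3(BJ)/def2-SVP in the gas phase for the hydrogen member.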